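In `c1n[cH:9][n:4][n:5][cH:2]1`, a six-membered ring with three nitrogens, C9 stands between N4 and the third ring nitrogen, and C2 stands next to N5; each of these two carbons bears one hydrogen. In `C[C:1]#[C:7]Br`, C1 carries a methyl group and C7 carries bromine, and the two are joined by a triple bond.

The step as drawn is `c1n[cH:9][n:4][n:5][cH:2]1.C[C:1]#[C:7]Br>>C[c:1]1[cH:2]cn[cH:9][c:7]1Br.[N:5]#[N:4]`. Two bonds form, C2-C1 and C9-C7, and two break, C2-N5 and N4-C9. N5 and N4 leave as `N#N`, and the six-membered ring that remains is `C[c:1]1[cH:2]cn[cH:9][c:7]1Br`, with the methyl group on C1 and bromine on C7. The step drawn here, read from left to right, is a Diels-Alder reaction of a triazine or pyridazine with an alkyne in which dinitrogen leaves in the same kinetic step. From the saddle point the path followed at this level leads down to the aromatic ring and dinitrogen and passes the bicyclic adduct's geometry without stopping at a minimum.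

The saddle point and the minima on both sides were optimised at B3LYP-D3(BJ)/def2-SVP in the gas phase, and every other level named below is a single point on those geometries. How high is the barrier at the geometry's own level, and how large is the reaction energy? What follows is electronic energy at B3LYP-D3(BJ)/def2-SVP in the gas phase, with each barrier counted from the separated molecules, wherever nothing else is named. The calculation gives a 21.4 kcal/mol barrier at B3LYP-D3(BJ)/def2-SVP in the gas phase, in electronic energy, above the separated molecules. For the whole step there is a -103.5 kcal/mol reaction energy at B3LYP-D3(BJ)/def2-SVP in the gas phase, in electronic energy, between the separate, relaxed molecules of the two sides.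

What does PBE0-D3(BJ)/def2-TZVP give for these two quantities? A single point there returns a 20.9 kcal/mol barrier at PBE0-D3(BJ)/def2-TZVP//B3LYP-D3(BJ)/def2-SVP in the gas phase, in electronic energy, above the separated molecules. The whole step comes out as a -103.5 kcal/mol reaction energy at PBE0-D3(BJ)/def2-TZVP//B3LYP-D3(BJ)/def2-SVP in the gas phase, in electronic energy, between the separate, relaxed molecules of the two sides. With B3LYP-D3(BJ)/def2-SVP as the reference, PBE0-D3(BJ)/def2-TZVP//B3LYP-D3(BJ)/def2-SVP moves the barrier, counted from the separated molecules, by no more than 0.5 kcal/mol, in electronic energy in the gas phase: the two values count as about the same.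

Which values belong to ωB97M-V/def2-TZVP? That single point yields a 25.1 kcal/mol barrier at ωB97M-V/def2-TZVP//B3LYP-D3(BJ)/def2-SVP in the gas phase, in electronic energy, above the separated molecules. Beside it stands a -106.2 kcal/mol reaction energy at ωB97M-V/def2-TZVP//B3LYP-D3(BJ)/def2-SVP in the gas phase, in electronic energy, between the separate, relaxed molecules of the two sides. With B3LYP-D3(BJ)/def2-SVP as the reference, ωB97M-V/def2-TZVP//B3LYP-D3(BJ)/def2-SVP gives a barrier, counted from the separated molecules, that is 3.7 kcal/mol higher, in electronic energy in the gas phase.

And ωB97X-D/def2-TZVP, the remaining level? This single point delivers a 28.2 kcal/mol barrier at ωB97X-D/def2-TZVP//B3LYP-D3(BJ)/def2-SVP in the gas phase, in electronic energy, above the separated molecules. Its counterpart for the whole step is a -104.1 kcal/mol reaction energy at ωB97X-D/def2-TZVP//B3LYP-D3(BJ)/def2-SVP in the gas phase, in electronic energy, between the separate, relaxed molecules of the two sides. With B3LYP-D3(BJ)/def2-SVP as the reference, ωB97X-D/def2-TZVP//B3LYP-D3(BJ)/def2-SVP gives a barrier, counted from the separated molecules, that is 6.8 kcal/mol higher, in electronic energy in the gas phase.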